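Start with what you can read off the drawing, `CC[C@:1]1(C)[C:7](=O)[CH:9]=[C:2]1C>>CC/[C:1](C)=[C:2](/C)[CH:9]=[C:7]=O`. C1 carries an ethyl and a methyl group, C2 carries a methyl group, C7 is the carbonyl carbon, and C9 bears a hydrogen. All four atoms sit in one four-membered ring. What has to change? C1-C7 breaks, C7-C9 rises to a double bond, C1-C2 rises to a double bond, and C2-C9 drops to a single bond. As drawn, from left to right, this step is an electrocyclic ring opening of a cyclobutenone to a vinylketene.

What would you expect from these structures alone? The forecaster reasoned that the alkyl groups on C1 and C2 should ease the opening relative to the unsubstituted parent. It reasoned that conjugation of the new tetrasubstituted double bond with the ketene should help both the saddle point and the product. The barrier should therefore sit somewhat below the parent's. It argued that a ketene should be a costly group to make. The opened ring would roughly pay for that ketene, and the product should still end up slightly above the reactant.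

How high is the climb, then? First fix the convention: the level is ωB97M-V/def2-TZVP//B3LYP-D3(BJ)/def2-SVP in the gas phase and the energies are given in electronic energy, unless something else is named; a barrier is counted from the reactant at its lowest located minimum. The calculation arrives at a barrier in electronic energy above the reactant at its lowest located minimum at ωB97M-V/def2-TZVP//B3LYP-D3(BJ)/def2-SVP in the gas phase that comes to 33.4 kcal/mol. As to the climb, the blind forecast of 27.0 kcal/mol for the barrier in electronic energy above the reactant at its lowest located minimum at ωB97M-V/def2-TZVP//B3LYP-D3(BJ)/def2-SVP in the gas phase came out 6.4 kcal/mol too low. Now compare the two ends of the step, where you find a 3.8 kcal/mol reaction energy in electronic energy between the separate, relaxed molecules of the two sides at ωB97M-V/def2-TZVP//B3LYP-D3(BJ)/def2-SVP in the gas phase. The blind forecast of 2.0 kcal/mol for the reaction energy in electronic energy between the separate, relaxed molecules of the two sides at ωB97M-V/def2-TZVP//B3LYP-D3(BJ)/def2-SVP in the gas phase came out 1.8 kcal/mol too low, which counts as a hit.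

From where do you count? The saddle point stays put when you move the zero. Start at the other zero and you read a barrier in electronic energy above the minimum at the reactant end of the path at ωB97M-V/def2-TZVP//B3LYP-D3(BJ)/def2-SVP in the gas phase that comes to 32.2 kcal/mol.

What happens when you keep the geometries and change the method? Keeping the structures of the saddle point and of the minima on both sides as B3LYP-D3(BJ)/def2-SVP gave them, the barrier in electronic energy above the reactant at its lowest located minimum in the gas phase is 30.0 kcal/mol at B3LYP-D3(BJ)/def2-SVP, 29.9 kcal/mol at B3LYP/6-31G(d), 33.6 kcal/mol at M06-2X/6-31G(d) and 33.4 kcal/mol at ωB97M-V/def2-TZVP. Take the geometry's own level as your reference: in electronic energy in the gas phase, the change from B3LYP-D3(BJ)/def2-SVP to B3LYP/6-31G(d)//B3LYP-D3(BJ)/def2-SVP moves the barrier, counted from the reactant at its lowest located minimum, by 0.1 kcal/mol, which counts as about the same. Keep that reference, and in electronic energy in the gas phase, the change from B3LYP-D3(BJ)/def2-SVP to M06-2X/6-31G(d)//B3LYP-D3(BJ)/def2-SVP raises the barrier, counted from the reactant at its lowest located minimum, by 3.6 kcal/mol.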